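We begin with what stands on the two reacting atoms in `C(=C(C)C)C[N:7]1CCC2(c3c(scc3)C[C@@H](O2)OC)CC1.[CH3:8][Br:2]>>CO[C@H]1Cc2sccc2[C@]2(CC[N@@+:7](CC=C(C)C)([CH3:8])CC2)O1.[Br-:2]`. In the substrate, N7 carries three carbons: two ring methylene groups and the methylene of a side chain with a carbon-carbon double bond. It bears no hydrogen. In the bromomethane, C8 carries three hydrogens and Br2. Across the arrow, the N7-C8 bond forms and the C8-Br2 bond breaks. In the product, N7 bears four carbons and a positive formal charge, and Br2 stands alone as bromide.

What happens here is a substitution of halide by a tertiary amine.

So let us ask what we mean by the height of this one saddle point. How high is it? Does the number change with the kind of energy we quote? Does it change with the place we count from?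

On the board goes the setting: gas-phase electronic energy, with barriers counted from the separated molecules, except where stated. The neural network potential OrbMol v2 gave the geometries and energies. In this setting the saddle point comes out with an 18.7 kcal/mol barrier in electronic energy above the isolated molecules. The path was traced from one starting conformer.

Next on the board comes free energy, so we leave the bare electronic energy behind. The treatment of low modes after Grimme gives each vibration an entropy between that of a harmonic oscillator and that of a free rotor, the softer the vibration the closer to the rotor, while zero-point energy and enthalpy stay harmonic. The barrier from the separate molecules climbs by 13.3 kcal/mol once free energy (1 atm, 298 K, low modes after Grimme) takes the place of electronic energy. The height we write down for this kind of energy is a 32.0 kcal/mol barrier in free energy above the separated molecules.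

Now the other question: where does the count begin? The substrate and the bromomethane also have a minimum as a pair, and that gives us a second zero. On that count the saddle point has a 23.8 kcal/mol barrier in electronic energy above the complex of the two partners. The electronic barrier is 5.1 kcal/mol higher from the complex of both partners than from the separated molecules. Beside it we write a 25.7 kcal/mol barrier in free energy above the complex of the two partners. The potential was fitted to ωB97M-V/def2-TZVPD.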